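Question: how high is the barrier of the step `CO[C:2](=O)[C@:5]1(C)[CH:8]=[CH:9][CH:4]=[C:6]1OC(C)C>>CO[C:2](=O)[C@:6]1(OC(C)C)[C:5](C)=[CH:8][CH:9]=[CH:4]1` at each of three levels of theory, and how far does the number shift from one level to the next?

C2-C6 has to form and C2-C5 has to break. As drawn, from left to right, this step is a [1,5]-sigmatropic shift of an acyl group around a cyclopentadiene ring. The ring holds five atoms, in the order C5, C8, C9, C4, C6, and C5 and C6 are neighbours in it. In the reactant, C5 carries the methyl group and the ester group, whose carbon is C2, while C6 carries the isopropoxy group. In the product, C6 carries the ester group beside the isopropoxy group, and C5 keeps the methyl group. The ring's double bonds change places in the same step: C5-C8 rises to a double bond, C4-C9 rises to a double bond, C6-C4 drops to a single bond and C9-C8 drops to a single bond.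

The saddle point and the minima on both sides were optimised at B3LYP-D3(BJ)/def2-SVP, and every other level here is a single point on those geometries. The level is B3LYP-D3(BJ)/def2-SVP in the gas phase and the energies are given in electronic energy, unless something else is named; a barrier is counted from the reactant at its lowest located minimum. How high does the saddle point stand above the reactant, and what reaction energy belongs to the two minima? How far do these numbers shift once the basis set changes, and once the functional changes too?

For the passage of C2 from C5 to C6, the calculation arrives at a barrier in electronic energy above the reactant at its lowest located minimum at B3LYP-D3(BJ)/def2-SVP in the gas phase that comes to 33.8 kcal/mol. The two minima are separated by an 8.4 kcal/mol reaction energy in electronic energy between the separate, relaxed molecules of the two sides at B3LYP-D3(BJ)/def2-SVP in the gas phase.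

With the basis set changed, the saddle point comes out with a barrier in electronic energy above the reactant at its lowest located minimum at B3LYP-D3(BJ)/def2-TZVP//B3LYP-D3(BJ)/def2-SVP in the gas phase that comes to 34.4 kcal/mol. For the two minima, the same single points yield an 8.5 kcal/mol reaction energy in electronic energy between the separate, relaxed molecules of the two sides at B3LYP-D3(BJ)/def2-TZVP//B3LYP-D3(BJ)/def2-SVP in the gas phase. In electronic energy in the gas phase, the change from B3LYP-D3(BJ)/def2-SVP to B3LYP-D3(BJ)/def2-TZVP//B3LYP-D3(BJ)/def2-SVP moves the barrier, counted from the reactant at its lowest located minimum, by 0.6 kcal/mol, which counts as about the same.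

With the functional changed as well, the computed value for the saddle point is a barrier in electronic energy above the reactant at its lowest located minimum at PBE0-D3(BJ)/def2-TZVP//B3LYP-D3(BJ)/def2-SVP in the gas phase that comes to 33.3 kcal/mol. The minima on both sides are then separated by a 9.4 kcal/mol reaction energy in electronic energy between the separate, relaxed molecules of the two sides at PBE0-D3(BJ)/def2-TZVP//B3LYP-D3(BJ)/def2-SVP in the gas phase. In electronic energy in the gas phase, the change from B3LYP-D3(BJ)/def2-SVP to PBE0-D3(BJ)/def2-TZVP//B3LYP-D3(BJ)/def2-SVP moves the barrier, counted from the reactant at its lowest located minimum, by 0.5 kcal/mol, which counts as about the same.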